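The reactant side holds two molecules, a carboxylic acid with a methyl group on its carbonyl carbon and a nitrile that carries a methyl group. The labelled reaction is `C[C:3](=O)[OH:7].C[C:6]#[N:2]>>C/[C:6](=[N:2]/[OH:7])[C:3](C)=O`. In the naming used from here on, partner A is `C[C:3](=O)[OH:7]`, which bears C3 and O7, and partner B is `C[C:6]#[N:2]`, which bears N2 and C6. Two bonds form, C3-C6 and O7-N2, and one bond breaks, C3-O7; the reacting atoms make a ring of four atoms at the transition state. For the starting point of the path, at the reactant end of the path the two partners lie side by side in one complex.

In the order reactant end of the path, transition state, product end, the bonds that change have these Wiberg orders (IAO basis, at B3LYP-D3(BJ)/def2-SVP): C3-C6 0.00, 0.67, 0.98; O7-N2 0.00, 0.47, 1.05; C3-O7 1.10, 0.57, 0.01; C6-N2 2.88, 2.11, 1.79. C3-C6 joins the carbonyl carbon of the acid to the nitrile carbon, O7-N2 joins the hydroxyl oxygen to the nitrile nitrogen, and at the transition state C3-C6, which forms, has gone through 68% of its change in bond order, the most among the bonds that form or break, and O7-N2, which forms, through 44%, the least. The synchronicity at the transition state is 0.87: it is counted only over the bonds that form or break (C3-C6, O7-N2 and C3-O7), not over those that only change their order, and 1 would mean that all of them have gone through the same share of their change in bond order.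

The IAO charges on the labelled atoms, at B3LYP-D3(BJ)/def2-SVP, in e, again at the reactant end of the path, the transition state and the product end: C3 0.54, 0.45, 0.35; O7 -0.46, -0.49, -0.41; N2 -0.26, -0.09, -0.10; C6 0.15, 0.12, 0.09. N2 is the terminal nitrogen of the cyano group, bonded in the drawing to C6 alone, and among the labelled atoms N2 has become more positive by 0.17 e on the way to the transition state, more than any other. For the nitrile molecule with its methyl group included, the calculation finds that partner B as a whole bears a net charge of +0.13 e at the transition state: it has given up that much negative charge to the other partner. Reactant end of the path, transition state, product end: in that order, the sum of the Wiberg orders of the changing bonds that end at one atom: N2 (O7-N2 and C6-N2): 2.88, 2.58, 2.84, the transition state's the lowest of the three.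

For the insertion of the cyano group into the bond between the acyl carbon and the hydroxyl oxygen, the computed profile has a barrier in electronic energy above the separated molecules at ωB97M-V/def2-TZVP//B3LYP-D3(BJ)/def2-SVP in the gas phase that comes to 91.4 kcal/mol.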